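The bonds to be made in `C/[C:6](C[N:5]=[C:7]=O)=[CH:8]/N>>C[C:6]12C[N:5]1[C:7](=O)[CH:8]2N` are C8-C7 and C6-N5, and the bonds to be cut back are the double bonds C6-C8 and N5-C7, each of which drops to a single bond. The steps classed with this one are steps that start from one molecule, taken from a public data set and computed anew; they share one pattern of bonds with it: a carbon-carbon bond forms, a carbon-nitrogen bond forms, a carbon-carbon double bond becomes a single bond and a carbon-nitrogen double bond becomes a single bond. Of a structure only the changing bonds, and which of them have an atom in common, decide on membership; 9 non-hydrogen atoms is the largest member's size.

What is the starting molecule? It is an open chain with a carbon-carbon double bond, C6-C8, and an isocyanate group, in which N5 is doubly bonded to C7 and C7 is doubly bonded to oxygen. A methylene carbon links C6 to N5.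

What sits at the reacting atoms? C6 bears a methyl group and the methylene carbon. C8 bears an amino group and one hydrogen. N5 bears the methylene carbon, and C7 bears the oxygen of the isocyanate group.

What is new in the product? Two fused rings share the new bond C6-N5: a three-membered ring of N5, C6 and the methylene carbon, and a four-membered ring of N5, C6, C8 and C7, closed by the new bond C8-C7. C7 is now an amide carbonyl carbon, bonded to N5 and C8. N5 bears three single bonds, all within the rings. C6 now bears N5 and has no hydrogen, and C8 now bears C7.

Barriers from the minimum at the reactant end of the path, in electronic energy, in the gas phase, on geometries optimised at B3LYP-D3(BJ)/def2-SVP. 59.4 kcal/mol at B3LYP/def2-SVP, 58.5 kcal/mol at B3LYP-D3(BJ)/def2-SVP: this step's barrier moves by -0.9 kcal/mol between the two. The 91 steps of its class computed alike show -0.4 kcal/mol in the median for that change, eight of ten between -1.6 kcal/mol and +0.5 kcal/mol: this step lies inside that span. A small median move, -0.4 kcal/mol: the allowance is what to mind; for a next step of this class computed alike, add the class's median to its barrier at B3LYP/def2-SVP and allow 1.2 kcal/mol either way for the barrier at B3LYP-D3(BJ)/def2-SVP: in the class itself that held for eight of ten or more of the steps. This step's own two misses: 0.9 kcal/mol with nothing added, 0.5 kcal/mol with the median added (59.0 kcal/mol against 58.5 kcal/mol); the second is within the allowance. This step is itself among the 91 steps counted.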